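On seeing `c1cc(O)ccc1C/C=C/CC[C@@H]1[C@H]2C=C[C@@H]3[C@@H]4[C@H]2[C@H]1C[C@H]4[C@H](C=C3[C@@]([NH2+:9]CCC)([O-:4])OCC(F)(F)F)O.c1ccc[c:3](=[O:5])[nH:2]1>>[OH:4][C@](C1[C@@H]2C=C[C@H]3[C@H]4[C@@H]2[C@@H](C[C@H]4[C@@H]3CC/C=C/Cc2ccc(cc2)O)[C@@H](O)C=1)(OCC(F)(F)F)[NH:9]CCC.c1ccc[n:2][c:3]1[OH:5]`, the forecaster thought of charge. It reasoned that the reactants should lie very high in energy in the gas phase, with a strongly basic alkoxide at O4 next to an acidic ammonium centre at N9. It argued that neutralising those charges would release a great deal of energy, and that this should pull the barrier down. The reactant well was thought to be shallow, and zero-point loss in the moving protons should pull the barrier down further. The forecaster reasoned that the alkoxide should be the strongest driving element, so H2 should move first. It expected N2-H2 to be stretched in the reactant and stretched further at the saddle point. N9-H9 was expected to stretch less, since O5 should be a weak base until the ring has lost H2.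

What do the drawings themselves settle, before any number is asked for? The substrate carries a negative formal charge on O4 and a positive one on N9, and both atoms are joined to the same carbon. The pyridone is a six-membered ring with H2 on N2 and O5 on C3. Two bonds form, O4-H2 and H9-O5, and two break, N9-H9 and N2-H2. In kind, the step is a proton relay through 2-pyridone which converts a zwitterionic tetrahedral adduct into the neutral one.

Three quantities have to be found: one barrier and two lengths. What sort of calculation can supply them? The neural network potential OrbMol v2 produced both energies and geometries. Gas-phase free energy (298 K, 1 atm, Grimme's treatment of low modes) is meant, measured from the reactant-side minimum; at the reactant end the molecules lie together as a single complex.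

The height of the step comes up for inspection now. The calculation comes to a barrier of 1.2 kcal/mol. The blind guess of 2.0 kcal/mol for the barrier turned out 0.8 kcal/mol too high. And what separates the two sides in energy? Next comes a reaction energy that comes to -3.2 kcal/mol from start to end of the path, where the products lie together as one complex. Just one starting arrangement and conformer of the partners was followed.

Then the geometry. Where do the two moving hydrogens sit at the saddle point, seen from the atoms that receive them? H9-O5 at the transition state, 1.48 Å, is longer than O4-H2, 1.16 Å. Set beside those lengths are O4-H2 measuring 0.99 Å at the end of the path and H9-O5 measuring 1.00 Å at the path's product end.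

A length alone says only roughly how much bonding remains between two atoms. What do the bond orders add? The bond orders are of Wiberg's kind, computed with GFN2-xTB. The saddle point shows O4-H2 with a bond order of 0.50 at the transition state and H9-O5 with a bond order of 0.20. The pair that break show N9-H9 with a bond order of 0.68 and N2-H2 with a bond order of 0.37. On the ring of the pyridone stands O5-C3 with a bond order of 1.39.

Two things must be known for each breaking bond: its length in the reactant and its length at the transition state. What happens at N9? The computation gives N9-H9 at 1.05 Å at the reactant end, then N9-H9 measuring 1.11 Å at the transition state. The guess of 1.12 Å for N9-H9 lay 0.01 Å too long.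

And N2-H2, on the pyridone? The optimised structures give an N2-H2 distance of 1.05 Å at the reactant end of the path, then N2-H2 measuring 1.34 Å in the transition state. The guess of 1.30 Å for N2-H2 proved 0.04 Å too short. The potential was fitted to ωB97M-V with def2-TZVPD. A fit to DFT on steps of this kind lowered the energy of the saddle point by three tenths of a kcal/mol.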